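The question is which bonds change in `C/[N:8]=[C:6](\C)[O:2][C:5](=O)c1ccccc1Cl>>C[N:8]([C:6](C)=[O:2])[C:5](=O)c1ccccc1Cl`, what stands at the reacting atoms, and how high the barrier of the step is. As drawn, from left to right, this step is a Mumm rearrangement.

N8-C5 has to be made and O2-C5 has to be broken. In the same step, C6-O2 rises to a double bond and C6-N8 drops to a single bond. The reactant holds the four reacting atoms as an open chain, N8, C6, O2 and C5, in that order. N8 carries a methyl group and is joined by its double bond to C6. C6 carries another methyl group and is joined by a single bond to O2, so it has three neighbours: N8, O2 and that methyl group. O2 bridges C6 and C5. C5 is a carbonyl carbon: besides O2 it bears an unlabelled, doubly bonded oxygen and a benzene ring. That ring has a chlorine atom on the ring carbon next to the one joined to C5, the ortho position. The ring, the chlorine atom and the two methyl groups stand outside the list of changing bonds. N8 bears no hydrogen, and neither structure carries a formal charge. Reactant and product are isomers.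

The product is an imide. The new N8-C5 bond gives N8 three single bonds, to its methyl group, to C5 and to C6, and O2 is now the carbonyl oxygen on C6, so two carbonyl groups flank N8.

Gas phase, electronic energies, barriers from the reactant at its lowest located minimum; the geometries come from B3LYP-D3(BJ)/def2-SVP. This step's barrier is 20.9 kcal/mol at M06-2X/def2-TZVP and 18.3 kcal/mol at ωB97M-V/def2-TZVP: it moves by -2.6 kcal/mol. The class's own record, 39 steps computed alike: a median move of -2.5 kcal/mol, eight of ten from -2.9 kcal/mol to -2.1 kcal/mol: this step lies inside that span. In eight of ten or more of these steps the class's median, added to the barrier at M06-2X/def2-TZVP, gave the barrier at ωB97M-V/def2-TZVP to within 0.4 kcal/mol: on a next step of the class computed alike allow for that much. This step's own sum, 18.4 kcal/mol, misses its barrier at ωB97M-V/def2-TZVP by 0.1 kcal/mol: within the allowance.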